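Take the ring of six atoms in the step `C[N+:4]([B-:7](F)(F)[CH2:1][C:5](c1ccco1)=[CH2:3])=[CH2:2]>>C[N:4]([B:7](F)F)[CH2:2][CH2:3][C:5](c1ccco1)=[CH2:1]`: C3, C2, N4, B7, C1 and C5. The cyano member runs the same way: `C[N+:4]([B-:7](F)(F)[CH2:1][C:5](C#N)=[CH2:3])=[CH2:2]>>C[N:4]([B:7](F)F)[CH2:2][CH2:3][C:5](C#N)=[CH2:1]`. In both, C3-C2 forms and C1-B7 breaks in the same step. The two members differ in one group, the one on C5: a 2-furyl group in one drawing, a cyano group in the other. C5 belongs to neither of those two bonds; it stands next to C3 and next to C1, the atoms at which they change.

What has to be known before anything can be said of this change? Does the group on C5 touch the barrier, and by how much? Which of the two bonds differs between the members at the saddle point, and in which direction?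

Energies need a stated footing: unless the sentence names something else, read every energy as electronic energy at ωB97M-V/def2-TZVP on geometries from B3LYP-D3(BJ)/def2-SVP in the gas phase and every barrier as measured from the reactant at its lowest located minimum. For the barrier, the calculation finds that going from the 2-furyl member to the cyano member raises the barrier in electronic energy above the reactant at its lowest located minimum at ωB97M-V/def2-TZVP//B3LYP-D3(BJ)/def2-SVP in the gas phase by 8.0 kcal/mol, from 7.0 kcal/mol to 15.0 kcal/mol.

A barrier alone leaves the structures open, and they come next. Charges and the progress of bonds need a definition as well: the charges are IAO charges and the bond orders are of Wiberg's kind, in the IAO basis, at B3LYP-D3(BJ)/def2-SVP. Where on the path does each saddle point stand? In the calculation, the transition state is early in both members.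

Start with the new bond, at C3. Is C3-C2 the same length in both members? C3-C2 at the transition state of the 2-furyl member, 2.14 Å, is longer than that bond at the transition state of the cyano member, 2.10 Å. Now the bond to boron, at the other neighbour of C5. C1-B7 at the transition state of the cyano member, 1.82 Å, is longer than that bond at the transition state of the 2-furyl member, 1.74 Å. Within the 2-furyl member, which of these two bonds has come further? In the optimised structure, C3-C2 is further along than C1-B7 at the transition state of the 2-furyl member.

What charge sits on the two carbons next to C5? The 2-furyl saddle point carries a charge of -0.31 e on C3 at the transition state of the 2-furyl member and a charge of -0.39 e on C1. The cyano saddle point carries a charge of -0.29 e on C3 at the transition state of the cyano member and a charge of -0.37 e on C1. What of B7 and C2, the atoms those carbons are bonding to or leaving? The two members are about the same in the charge on B7 and the charge on C2, all at the transition state.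

Where does the step end in each member? As computed, the reaction energy in electronic energy between the reactant and the product, each at its lowest located minimum at ωB97M-V/def2-TZVP//B3LYP-D3(BJ)/def2-SVP in the gas phase for the cyano member, -20.3 kcal/mol, is higher than that for the 2-furyl member, -24.0 kcal/mol.

How far does the gap in barrier hang on the method? A second pair of computed barriers speaks to that: the barrier in electronic energy above the reactant at its lowest located minimum at B3LYP-D3(BJ)/def2-SVP in the gas phase for the cyano member, 10.4 kcal/mol, is higher than that for the 2-furyl member, 3.3 kcal/mol.

And the barrier and the C1-B7 distance at the transition state?

In this pair the lower barrier in electronic energy above the reactant at its lowest located minimum at ωB97M-V/def2-TZVP//B3LYP-D3(BJ)/def2-SVP in the gas phase goes with the shorter C1-B7 distance at the transition state.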